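`FC(F)(F)O[C@H:6]1[CH2:1][C:5](c2ccccc2)=[N:8]1>>FC(F)(F)O/[CH:6]=[N:8]/[C:5](c1ccccc1)=[CH2:1]`

`c1ccc([C:5]2=[N:8][C@@H:6](c3ncco3)[CH2:1]2)cc1>>c1ccc([C:5](/[N:8]=[CH:6]/c2ncco2)=[CH2:1])cc1`

The two reactions drawn here belong to one class: read from left to right, each is a four-electron ring opening of a 1-azetine.

Both reactions start from a four-membered ring of three carbon atoms and one nitrogen atom, and both rings carry a phenyl group. Around the ring the atoms run C1, C5, N8, C6 and back to C1. C1 is a methylene carbon, C5 bears the phenyl group and is double-bonded to N8, and C6 bears one hydrogen and the group that varies. In both reactions one bond breaks, C1-C6, and no bond forms between atoms that were unbonded. C1-C5 rises to a double bond, N8-C6 rises to a double bond, and C5-N8 drops to a single bond. The varied group stands directly on C6, an end of the breaking bond. In the trifluoromethoxy member, an oxygen atom links C6 to a carbon bearing three fluorine atoms. In the oxazol-2-yl member, C6 is bonded directly to a carbon atom of an oxazole ring, the one flanked by that ring's oxygen and nitrogen atoms. Each product is an open chain with a terminal methylene at C1, the phenyl group still on C5, and a hydrogen and the varied group on C6. As drawn, C5 and the varied group stand trans across N8-C6 in both products.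

Each structure is the one optimised at B3LYP-D3(BJ)/def2-SVP, whatever the level of its energy; two barriers that lie 1.0 kcal/mol or less apart count as too close to call; the kind of energy and the medium stay the same throughout: electronic energy, in the gas phase; both members' barriers are counted from the reactant at its lowest located minimum.

At B3LYP/def2-SVP the calculation gives 28.0 kcal/mol for the trifluoromethoxy member and 29.4 kcal/mol for the oxazol-2-yl member: the trifluoromethoxy member has the lower barrier, by 1.4 kcal/mol.

At B3LYP-D3(BJ)/def2-SVP one finds a barrier of 27.1 kcal/mol for the trifluoromethoxy member and of 29.4 kcal/mol for the oxazol-2-yl member; the trifluoromethoxy member's is the lower by 2.3 kcal/mol.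

Between B3LYP/def2-SVP and B3LYP-D3(BJ)/def2-SVP the two barriers move by -0.9 kcal/mol (the trifluoromethoxy member) and 0.0 kcal/mol (the oxazol-2-yl member): the gap (the oxazol-2-yl member's barrier less the trifluoromethoxy member's) goes from +1.4 kcal/mol to +2.3 kcal/mol and so moves by 0.9 kcal/mol.

Taking the counted pairs of the class together, 399 pairs of 336 reactions, a barrier's move has a median size of 0.3 kcal/mol, a gap's move one of 0.2 kcal/mol, and eight of ten gaps move by no more than 0.8 kcal/mol; the order that is called at B3LYP/def2-SVP, in 266 pairs, stands at B3LYP-D3(BJ)/def2-SVP in 254, is turned round in none and is too close to call in 12; this pair is among those counted.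

Where a further pair of the class comes in, carry the gap over from B3LYP/def2-SVP to B3LYP-D3(BJ)/def2-SVP unchanged and allow 0.8 kcal/mol, which covers eight cases of ten; a single barrier moves further, though by less than twice as much: 0.3 kcal/mol in the median against 0.2 kcal/mol; these numbers are on the change of level alone, not on how true either level is.

This pair's gap moves by 0.9 kcal/mol, beyond the allowance of 0.8 kcal/mol; the trifluoromethoxy member has the lower barrier at B3LYP/def2-SVP and at B3LYP-D3(BJ)/def2-SVP alike: the order holds.

How often such an estimate holds was counted on some computed cases of the class; for further cases it may hold less often.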